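`c1ccc([N+:8](=[CH2:6])[O-:2])cc1.COC(=O)C[C:1]#[CH:7]>>COC(=O)C[C:1]1=[CH:7][O:2][N:8](c2ccccc2)[CH2:6]1`

`c1ccc([N+:8](=[CH2:6])[O-:2])cc1.Fc1cccc([C:1]#[CH:7])c1>>Fc1cccc([C:1]2=[CH:7][O:2][N:8](c3ccccc3)[CH2:6]2)c1`

The two reactions shown share their class: either one, taken from left to right as drawn, is a 1,3-dipolar cycloaddition of a nitrone to an alkyne.

The single change between the two reactions is the group on C1: a (methoxycarbonyl)methyl group in the (methoxycarbonyl)methyl member, a 3-fluorophenyl group in the 3-fluorophenyl member. On the left-hand side of each reaction stand two molecules. One is the nitrone, identical in both members: the methylene carbon C6 is doubly bonded to N8, and N8 carries a phenyl ring and O2, with a formal positive charge on N8 and a formal negative charge on O2. The other is a terminal alkyne, with C1 triply bonded to C7 and a hydrogen on C7. On the right-hand side of each reaction stands one molecule, containing a five-membered ring of C1, C7, O2, N8 and C6. Two bonds are new there: C6-C1 forms and O2-C7 forms. C6-N8 drops to a single bond, C1-C7 drops to a double bond, and the formal charges on N8 and O2 are gone. No bond breaks as drawn. The changed group stands directly on C1, an atom whose bonds change: on the left-hand side at the substituted alkyne carbon, on the right-hand side on a ring carbon. In the (methoxycarbonyl)methyl member it is joined to C1 through a methylene carbon, with the ester group attached to that methylene carbon. In the 3-fluorophenyl member it is joined to C1 through a ring carbon, with the fluorine meta to that carbon.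

The same structures, those optimised at B3LYP-D3(BJ)/def2-SVP, are used at both levels; reaction energies are ranked with their signs, the more negative being the lower, and not ranked at 1.0 kcal/mol or less apart; what is compared throughout is the electronic reaction energy in the gas phase; right-hand side less left-hand side, taken between the separate, relaxed molecules of the two sides: that is either member's reaction energy.

At B3LYP/def2-SVP the reaction energy of the (methoxycarbonyl)methyl member is -50.5 kcal/mol and that of the 3-fluorophenyl member -49.4 kcal/mol; the two differ by 1.1 kcal/mol, with the (methoxycarbonyl)methyl member the lower.

For the reaction energy at B3LYP-D3(BJ)/def2-SVP the calculation returns -56.3 kcal/mol for the (methoxycarbonyl)methyl member and -55.6 kcal/mol for the 3-fluorophenyl member; the two differ by 0.7 kcal/mol: too close to call.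

The difference, the 3-fluorophenyl member's reaction energy less the (methoxycarbonyl)methyl member's, is itself a reaction energy: that of a formal exchange, the 3-fluorophenyl member's reaction run forwards and the (methoxycarbonyl)methyl member's run backwards.

Between B3LYP/def2-SVP and B3LYP-D3(BJ)/def2-SVP the shifts in reaction energy are -5.8 kcal/mol for the (methoxycarbonyl)methyl member, -6.2 kcal/mol for the 3-fluorophenyl member; that takes the difference from +1.1 kcal/mol to +0.7 kcal/mol: a change of 0.4 kcal/mol.

For this class the count runs over 482 pairs, which draw on 461 reactions: one reaction energy shifts by 6.6 kcal/mol and a pair's difference by 0.6 kcal/mol (median sizes); in eight pairs out of ten the difference changes by 1.2 kcal/mol at most; 345 pairs can be ranked at B3LYP/def2-SVP, and at B3LYP-D3(BJ)/def2-SVP the ranking is unchanged in 291, reversed in 1 and lost, as too close, in 53; the pairs counted for the class include this pair.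

If a further pair from the class is to be judged, no correction is applied: the difference at B3LYP/def2-SVP is taken over at B3LYP-D3(BJ)/def2-SVP, and eight times out of ten that misses by 1.2 kcal/mol or less; in 291 of the 345 ranked pairs the lower member stays the same; single reaction energies are shifted at least twice as much, 6.6 kcal/mol against 0.6 kcal/mol in the median; the 1.2 kcal/mol reflects how the differences scatter, not how accurate either level is.

Held against that rule, this pair's difference changes by 0.4 kcal/mol, within the rule's 1.2 kcal/mol; at B3LYP/def2-SVP the lower reaction energy belongs to the (methoxycarbonyl)methyl member; at B3LYP-D3(BJ)/def2-SVP the call is too close.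

How often such an estimate holds was counted on some computed cases of the class; for further cases it may hold less often.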